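The question: in `C[C:3](=[O:6])[CH:2]=[C:5]=[O:7].CCO[C:1]#[CH:8]>>CCO[c:1]1[o:6][c:3](C)[cH:2][c:5](=[O:7])[cH:8]1`, which bonds change between which labelled atoms, and what barrier does the step have?

In `C[C:3](=[O:6])[CH:2]=[C:5]=[O:7]`, a methyl group and the carbonyl oxygen O6 sit on C3; C2 carries one hydrogen and stands between C3 and C5; and C5 bears the ketene oxygen O7. In `CCO[C:1]#[CH:8]`, the ethoxy group sits on C1 through its oxygen, and C8, at the other end of the triple bond, carries one hydrogen. As drawn, from left to right, this step is a [4+2] cycloaddition of an alpha-oxoketene with an alkyne to a 4H-pyran-4-one.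

The four-atom unit is the chain O6, C3, C2, C5 of the alpha-oxoketene: a carbon-oxygen double bond and a carbon-carbon double bond joined by the single bond C3-C2. The two-atom unit is C1 and C8 of the alkyne. Two bonds form, one at each end of the chain. O6-C1 is the new bond from the carbonyl oxygen to the ethoxy-bearing alkyne carbon. C5-C8 is the new bond from the ketene carbon to the hydrogen-bearing alkyne carbon. Within the chain, C3-C2 rises to a double bond, O6-C3 drops to a single bond, and C2-C5 drops to a single bond. The triple bond C1-C8 drops to a double bond. As drawn, no bond breaks and no hydrogen shifts: C2 and C8 each keep theirs.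

The product holds a new six-membered ring with one oxygen among its ring atoms. In that ring, C1 now bears the ethoxy group and O6, C3 bears the methyl group and O6, and C5 bears O7 as a ring carbonyl.

The geometries come from B3LYP-D3(BJ)/def2-SVP; the barriers, electronic energies in the gas phase, count from the separated molecules. The barrier of this step: 2.4 kcal/mol at B3LYP-D3(BJ)/def2-SVP; 5.7 kcal/mol at B3LYP-D3(BJ)/def2-TZVP; the move, +3.3 kcal/mol. Over 47 steps of the class, computed alike, that change has a median of +3.4 kcal/mol; its middle eight tenths run from +2.9 kcal/mol to +4.1 kcal/mol: this step lies inside that span. What to allow for on a next step of this class computed alike: 0.7 kcal/mol around the barrier at B3LYP-D3(BJ)/def2-SVP with the class's median added, as in eight of ten or more of these steps. For this step too the sum came within the allowance: 5.8 kcal/mol, 0.1 kcal/mol from its barrier at B3LYP-D3(BJ)/def2-TZVP.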